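What happens to these two molecules in this reaction, and how high is its barrier?

Good question, and the way to answer it is to stay at the reactant end for a while and read the structures slowly. Here is the reaction as drawn: `N#CC[C:1](CC#N)=[S+:4][O-:6].C[C:8]#[C:5]C(F)(F)F>>C[C:8]1=[C:5](C(F)(F)F)[O:6][S:4][C:1]1(CC#N)CC#N`.

Take the left-hand molecule. C1 carries two arms, each a methylene group ending in a cyano group, and C1 is joined by a double bond to S4. S4 has a formal positive charge, and O6, bound to S4, has a formal negative charge. The atoms C1, S4 and O6 make a chain of three. Now the right-hand molecule. C8 and C5 share a triple bond; C8 carries a methyl group and C5 carries a trifluoromethyl group.

As drawn, from left to right, this step is a 1,3-dipolar cycloaddition of a sulfine (a thiocarbonyl oxide) to an alkyne.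

Now look across the arrow. One ring of five atoms stands there: C1, S4, O6, C5 and C8, running round and closing from C8 back to C1. Both arms are still on C1, which now has four single bonds. The methyl group is still on C8 and the trifluoromethyl group is still on C5. The formal charges on S4 and O6 are gone from the drawing.

Count what has to happen between left and right. Two bonds form: C1-C8 and O6-C5. So the two ends of the chain of three each bond to one end of the triple bond. C1-S4 drops to a single bond, and C8-C5 goes from a triple bond to the double bond of the ring.

That leaves three things open. How high is the barrier? Where along the path does the transition state lie? And do C1-C8 and O6-C5 change together or one after the other?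

We need two conventions to read the path. The level is B3LYP-D3(BJ)/def2-SVP in the gas phase and the energies are given in electronic energy, unless something else is named; a barrier is counted from the complex of the two partners. By bond order is meant the Wiberg bond order in the IAO basis.

Start with the place of the saddle point. The transition state comes at 38% of the stretch of the path in which the bonds change. Now look at the two new bonds in the molecule there, and at its energy. At 38% of the stretch of the path in which the bonds change the electronic energy at B3LYP-D3(BJ)/def2-SVP in the gas phase is 21.5 kcal/mol above the complex of the two partners, with C1-C8 at 2.34 Å (bond order 0.30), O6-C5 at 2.09 Å (0.31).

How high is that climb? The calculation gives a 21.5 kcal/mol barrier in electronic energy above the complex of the two partners at B3LYP-D3(BJ)/def2-SVP in the gas phase. Beside it stands a 28.9 kcal/mol barrier in electronic energy above the complex of the two partners at ωB97M-V/def2-TZVP//B3LYP-D3(BJ)/def2-SVP in the gas phase.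

What kind of transition state is this, then? Judged by how far the bond changes have come, the transition state is early.

Now for the open question on the two new bonds over the whole stretch. Along the path the bonds change in one stage. Each new bond also has its own midpoint on the path. C1-C8 is half changed at 51% of the stretch of the path in which the bonds change, and O6-C5 is half changed at 53% of that stretch.

Keep your eye on the same two bonds and walk on to the close of the stretch. At 98% of the stretch of the path in which the bonds change the electronic energy at B3LYP-D3(BJ)/def2-SVP in the gas phase is 30.5 kcal/mol below the complex of the two partners, with C1-C8 at 1.65 Å (bond order 0.93), O6-C5 at 1.40 Å (1.00).

The point at 98% of that stretch is not the path's end: its energy stands 21.8 kcal/mol above the minimum at the product end of the path. The step has a reaction energy in electronic energy between the minima at the two ends of the path at B3LYP-D3(BJ)/def2-SVP in the gas phase that comes to -52.3 kcal/mol. A basis as small as def2-SVP describes oxidised sulfur poorly. This step's reaction energy is better taken from ωB97M-V/def2-TZVP, which on the same geometries gives -44.8 kcal/mol.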